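The forecaster in this case saw the structures of the two molecules, the bonds that change, the level and the medium, and it saw no number of the calculation: no energy, no distance, no charge. Partner A is `[CH3:2][CH:4](N)[OH:1]`, which bears O1, C2, C4 and H1, and partner B is `[H]/[N:7]=[N:3]\[H]`, which bears N3 and N7. In partner A, C4 carries an amino group, a hydrogen, the methyl carbon C2 and the hydroxyl oxygen O1, and O1 carries H1. In partner B, the nitrogens N3 and N7 are joined by a double bond, and each bears one hydrogen. Two bonds form, N7-H1 and C2-N3, and two break, H1-O1 and C2-C4. C4-O1 rises to a double bond and N3-N7 drops to a single bond. At the transition state the reacting atoms make up a ring of six atoms: O1, H1, N7, N3, C2 and C4. The two products are `[CH3:2][NH:3][NH2:7]`, which holds the new bonds N7-H1 and C2-N3, and `N[CH:4]=[O:1]`, with its carbonyl group at C4 and O1.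

The forecaster judged the step to be a group transfer through that ring. It reasoned that a hydrogen could bridge two heavy atoms at low cost because of its spherical orbital. The forecaster argued that the methyl carbon would have poor overlap with C4 and N3 at once. It thought the cost of breaking the carbon-carbon bond would be only partly repaid by the forming carbon-nitrogen bond. The forecaster concluded that this methyl migration would dictate the barrier. For the transition state it expected a heavy-atom framework placed centrally between reactant and product. The forecaster pictured H1 noticeably pulled off O1 and not yet bonded in full to N7. It guessed a value for the barrier and a length for each of the two bonds to H1.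

The energies come first, and barriers are counted from the separated molecules; unless something else is named they are given in electronic energy, in the gas phase, at ωB97M-V/def2-TZVP//B3LYP-D3(BJ)/def2-SVP. Between the two sides of the reaction the calculation finds a reaction energy of -22.1 kcal/mol in electronic energy between the separate, relaxed molecules of the two sides at ωB97M-V/def2-TZVP//B3LYP-D3(BJ)/def2-SVP in the gas phase. For the passage through the transition state it gives a barrier in electronic energy above the separated molecules at ωB97M-V/def2-TZVP//B3LYP-D3(BJ)/def2-SVP in the gas phase that comes to 63.7 kcal/mol. The blind forecast of 50.0 kcal/mol for the barrier in electronic energy above the separated molecules at ωB97M-V/def2-TZVP//B3LYP-D3(BJ)/def2-SVP in the gas phase lies 13.7 kcal/mol under the calculated value.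

The next thing to look at is the hydrogen in transit. Partner A begins with an H1-O1 distance of 0.97 Å at the reactant end of the path, and the optimised saddle point has an H1-O1 distance of 1.13 Å at the transition state. The forecast of 1.20 Å for H1-O1 is 0.07 Å longer than the calculated value and counts as a hit. On the receiving nitrogen, the path ends with an N7-H1 distance of 1.02 Å at the product end of the path, and the saddle point shows an N7-H1 distance of 1.35 Å at the transition state. The forecast of 1.30 Å for N7-H1 is 0.05 Å shorter than the calculated value and counts as a hit. Along the path H1-O1 and N7-H1 change together.

The carbon skeleton comes next. The bond that has to go starts with a C2-C4 distance of 1.54 Å at the reactant end of the path and stands at a C2-C4 distance of 2.29 Å at the transition state. The other side of the migrating carbon has a C2-N3 distance of 2.35 Å, with a C2-N3 distance of 1.45 Å at the product end of the path to come.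

Next come charges and bond orders; by bond order is meant the Wiberg bond order in the IAO basis, by charge the IAO charge, at B3LYP-D3(BJ)/def2-SVP. The oxygen has -0.56 e on O1 at the reactant end of the path, set against -0.47 e on O1 at the transition state. The migrating carbon has -0.42 e on C2 at the reactant end of the path, set against -0.57 e on C2 at the transition state. The receiving nitrogen has -0.18 e on N7 at the reactant end of the path, beside -0.30 e on N7 at the transition state. Between the molecules, partner A has given up 0.09 e of charge at the transition state, and partner B has taken up 0.09 e of charge at the transition state. Of the two frontier gaps, the gap from the HOMO of partner A to the LUMO of partner B at B3LYP-D3(BJ)/def2-SVP, 4.9 eV, is smaller than the gap from the HOMO of partner B to the LUMO of partner A at B3LYP-D3(BJ)/def2-SVP, 7.7 eV.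

Around the ring, the saddle point has a bond order of 0.50 for H1-O1 at the transition state and a bond order of 0.38 for N7-H1. The carbon skeleton contributes a bond order of 0.35 for C2-C4 and a bond order of 0.34 for C2-N3. The two remaining bonds stand at a bond order of 1.31 for C4-O1 and a bond order of 1.63 for N3-N7. Measured from the reactant, H1-O1 has made 39% of its change in bond order, and N7-H1 has made 37% of its change in bond order. On the carbon side, C2-C4 has made 64% of its change in bond order, and C2-N3 has made 32% of its change in bond order. The calculation assigns the saddle point a synchronicity of 0.84 at the transition state. The four forming and breaking bonds have made 43% of their change in bond order on average at the transition state. The blind forecast that the transition state would be central holds: this is a central transition state.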